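In `C=C/[CH:5]=[N+:6](/C)[O-:1].C1[CH:3]=[CH:7]1>>C=C[C@@H:5]1[N:6](C)[O:1][C@H:7]2C[C@@H:3]12`, C5 of the left-hand molecule carries a vinyl group and one hydrogen, and its neighbour N6 carries a methyl group and O1. The step drawn here, read from left to right, is a 1,3-dipolar cycloaddition of a nitrone to an alkene.

What does each partner bring to the reacting atoms? In the nitrone, C5 is doubly bonded to N6, N6 bears the formal positive charge and O1 the formal negative charge. The three atoms make a chain whose two ends are C5 and O1. The vinyl group stands on the C5 end, and its own double bond lies outside the reacting atoms. In the other molecule, C3 and C7 are joined by a double bond inside a ring of three carbons, whose third member is a methylene group. C3 and C7 each carry one hydrogen and are both bonded to that methylene carbon, so as drawn the two ends of the double bond bear the same groups.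

Which bonds change? C5-C3 forms, and O1-C7 forms. C5-N6 drops to a single bond. C3-C7 drops to a single bond.

What shape does the transition state have? It is endo, and at that saddle point the reacting atoms form a ring of five atoms.

What is new in the product? In `C=C[C@H:5]1[C@@H:3]2C[C@@H:7]2[O:1][N:6]1C` a new five-membered ring runs through C5, N6, O1, C7 and C3, and it shares C3-C7 with the three-membered ring. C5 now bears the vinyl group and C3, N6 the methyl group, and O1 the carbon C7. The formal charges are gone.

On geometries from B3LYP-D3(BJ)/def2-SVP throughout: electronic energies in the gas phase, with barriers from the separated molecules. -1.0 kcal/mol: by so much this step's barrier moves from M06-2X/def2-TZVP, 10.3 kcal/mol, to ωB97M-V/def2-TZVP, 9.3 kcal/mol. For that change the class's median is -0.7 kcal/mol over 299 steps computed alike; eight of ten lie between -1.3 kcal/mol and -0.2 kcal/mol; this step lies inside that span. In eight of ten or more of these steps the class's median, added to the barrier at M06-2X/def2-TZVP, gave the barrier at ωB97M-V/def2-TZVP to within 0.6 kcal/mol: on a next step of the class computed alike allow for that much. On this step itself 10.3 kcal/mol with the median added gives 9.6 kcal/mol, 0.3 kcal/mol from the 9.3 kcal/mol at ωB97M-V/def2-TZVP: within that allowance.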